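Start with what hangs on the reacting atoms in `C=CC[N:6]=[N+:4]=[N-:8].FC(F)[C:1]#[CH:2]>>C=CC[n:6]1[n:4][n:8][c:1](C(F)F)[cH:2]1`. N6 carries the allyl group through its methylene end. N4 is the middle nitrogen, with the formal plus charge, and N8 is the bare end of the chain, with the formal minus charge. On the other partner, C1 carries the difluoromethyl group and C2 carries a hydrogen. The carbon-carbon double bond of the allyl group is drawn alike on both sides. As drawn, from left to right, this step is a 1,3-dipolar cycloaddition of an azide to an alkyne. Two bonds form, N6-C2 and N8-C1, and the product has a five-membered ring made of N6, N4, N8, C1 and C2, with the allyl group on N6 and the difluoromethyl group on C1.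

At the saddle point the reacting atoms form a ring of five atoms. That saddle point and the minima on both sides were optimised at B3LYP-D3(BJ)/def2-SVP, and every other level here is a single point on those structures. A synthetic chemist wants two numbers from this. How high is the climb to the saddle point, and how much energy comes out over the whole step? And how far do those two numbers differ from level to level?

Here the level is B3LYP-D3(BJ)/def2-SVP in the gas phase, energies are told in electronic energy and a barrier is measured from the separated molecules, save where something else is named. The climb comes out as an 11.0 kcal/mol barrier in electronic energy above the separated molecules at B3LYP-D3(BJ)/def2-SVP in the gas phase. Over the whole step the calculation finds a reaction energy of -80.1 kcal/mol in electronic energy between the separate, relaxed molecules of the two sides at B3LYP-D3(BJ)/def2-SVP in the gas phase.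

What happens when only the basis set changes? On those same geometries the climb is a 15.2 kcal/mol barrier in electronic energy above the separated molecules at B3LYP-D3(BJ)/def2-TZVP//B3LYP-D3(BJ)/def2-SVP in the gas phase. The whole step comes with a reaction energy of -72.1 kcal/mol in electronic energy between the separate, relaxed molecules of the two sides at B3LYP-D3(BJ)/def2-TZVP//B3LYP-D3(BJ)/def2-SVP in the gas phase. In electronic energy in the gas phase, the change from B3LYP-D3(BJ)/def2-SVP to B3LYP-D3(BJ)/def2-TZVP//B3LYP-D3(BJ)/def2-SVP raises the barrier, counted from the separated molecules, by 4.2 kcal/mol.

Next the basis set stays and another functional comes in. On the same geometries this change yields a 14.1 kcal/mol barrier in electronic energy above the separated molecules at PBE0-D3(BJ)/def2-TZVP//B3LYP-D3(BJ)/def2-SVP in the gas phase. For the whole step the calculation has a reaction energy of -83.3 kcal/mol in electronic energy between the separate, relaxed molecules of the two sides at PBE0-D3(BJ)/def2-TZVP//B3LYP-D3(BJ)/def2-SVP in the gas phase. In electronic energy in the gas phase, the change from B3LYP-D3(BJ)/def2-SVP to PBE0-D3(BJ)/def2-TZVP//B3LYP-D3(BJ)/def2-SVP raises the barrier, counted from the separated molecules, by 3.1 kcal/mol.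

The remaining level keeps that basis set as well, with yet another functional. The saddle point now stands at a 19.0 kcal/mol barrier in electronic energy above the separated molecules at ωB97X-D/def2-TZVP//B3LYP-D3(BJ)/def2-SVP in the gas phase. Beside it comes a reaction energy of -79.2 kcal/mol in electronic energy between the separate, relaxed molecules of the two sides at ωB97X-D/def2-TZVP//B3LYP-D3(BJ)/def2-SVP in the gas phase. In electronic energy in the gas phase, the change from B3LYP-D3(BJ)/def2-SVP to ωB97X-D/def2-TZVP//B3LYP-D3(BJ)/def2-SVP raises the barrier, counted from the separated molecules, by 8.0 kcal/mol.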